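A: Begin with what the forecaster could see. It had the drawn reactant `C=COC/C=C/c1cccc(F)c1` and the drawn product `C=C[C@H](CC=O)c1cccc(F)c1`, the list of bonds that change, the boat arrangement of the six reacting atoms, and the method. It had no energy, no length and no bond order.

B: Then read me the structures before anything else.

A: With labels the reactant is `Fc1cccc(/[CH:2]=[CH:9]/[CH2:3][O:7][CH:1]=[CH2:4])c1`. O7 links the vinyl group, C1 and C4, to the methylene carbon C3. C3 is joined to C9, C9 is doubly bonded to C2, and C2 carries the fluorophenyl ring. The fluorine stands meta to that attachment.

B: And the change itself?

A: C4-C2 forms. O7-C3 breaks. In the drawing C1-O7 rises to a double bond and C3-C9 rises to a double bond. C4-C1 drops to a single bond, and C9-C2 drops to a single bond. The product is an aldehyde with a stereocentre at C2.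

B: How did the forecaster get from there to a barrier?

A: The forecaster reasoned from a chair path of a plain allyl vinyl ether and expected the boat to cost extra through eclipsing and poorer overlap. It thought that the conjugation between the aryl ring and the neighbouring double bond would have to be given up, which should add to the climb. It also expected the ring to stabilise radical-like character at C2, so that part of the cost would be repaid. To the forecaster the meta fluorine should count for little electronically.

B: And the geometry?

A: The forecaster pictured a dissociative saddle point, where the carbon-oxygen bond would be stretched past its normal length while the new carbon-carbon bond would still be long. It reasoned that the aryl group would push the carbon-carbon distance out, and that a boat should push it out again. On position along the coordinate the forecaster guessed central.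

B: Fine. Now the calculation, geometry before energy. What kind of stationary point is it?

A: The optimised structure has a single imaginary frequency of 369i cm-1, and the path runs in one stage.

B: Which distance do you take up next?

A: The new carbon-carbon contact. The saddle point shows C4-C2 measuring 2.46 Å at the transition state. On that distance, the forecast of 2.35 Å for C4-C2 came out 0.11 Å too short, which counts as a hit.

B: For scale, where does that bond end up?

A: The path ends with C4-C2 measuring 1.55 Å at the product end of the path.

B: Then the ether bond.

A: It starts as O7-C3 measuring 1.42 Å at the reactant end of the path. The stretched bond appears as O7-C3 measuring 2.05 Å at the transition state. The forecast of 1.95 Å for O7-C3 came out 0.10 Å too short, which counts as a hit.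

B: Lengths of two different kinds of bond are awkward to set side by side. Do you have something better for how far each has come?

A: Bond orders. A word on definitions: the bond orders are of Wiberg's kind, in the IAO basis and the charges are IAO charges, at B3LYP-D3(BJ)/def2-SVP. By that count C4-C2 has made 27% of its change in bond order at the transition state, and O7-C3 has made 65% of its change in bond order.

B: What about the four bonds that only change order?

A: The calculation finds C1-O7 with a bond order of 1.45, C3-C9 with a bond order of 1.47 and C4-C1 with a bond order of 1.50. The remaining one is C9-C2 with a bond order of 1.44.

B: Does oxygen pick up charge as it lets go of C3?

A: The computed charges are -0.33 e on O7 at the reactant end of the path and -0.43 e on O7 at the transition state.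

B: Where does that leave the saddle point along the coordinate?

A: For the pair, the two forming and breaking bonds have made 46% of their change in bond order on average. As to position, the blind forecast that the transition state would be central holds: this is a central transition state.

B: Now the energies. State the convention once, please.

A: Here it is: unless something else is named, an energy here is a free energy (low modes after Grimme, 1 atm) at ωB97X-D/def2-TZVP on geometries from B3LYP-D3(BJ)/def2-SVP in the gas phase, and a barrier is counted from the reactant at its lowest located minimum. The rearrangement comes with a -14.2 kcal/mol reaction energy in free energy (low modes after Grimme, 1 atm) between the separate, relaxed molecules of the two sides at ωB97X-D/def2-TZVP//B3LYP-D3(BJ)/def2-SVP in the gas phase.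

B: And how high is the climb through this boat?

A: The boat saddle point stands for a 36.5 kcal/mol barrier in free energy (low modes after Grimme, 1 atm) above the reactant at its lowest located minimum at ωB97X-D/def2-TZVP//B3LYP-D3(BJ)/def2-SVP in the gas phase. Regarding that height, the blind forecast of 33.0 kcal/mol for the barrier in free energy (low modes after Grimme, 1 atm) above the reactant at its lowest located minimum at ωB97X-D/def2-TZVP//B3LYP-D3(BJ)/def2-SVP in the gas phase came out 3.5 kcal/mol too low.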